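Question: in the step `C[C@H:1]1[CH:3]=[C:8](F)[CH2:9][O:7][C:6]1=O>>C/[CH:1]=[CH:3]/[C:8](F)=[CH2:9].O=[C:6]=[O:7]`, which bonds change between which atoms, and what sits at those atoms?

The methyl group sits on C1, a stereocentre that also bears one hydrogen, and the fluorine sits on C8, one of the two alkene carbons of the ring; C3, the other alkene carbon, bears one hydrogen. As drawn, from left to right, this step is a retro-hetero-Diels-Alder loss of carbon dioxide from a 3,6-dihydro-2-pyranone to a diene.

The reactant holds a six-membered ring made of C1, C3, C8, C9, O7 and C6. C6 is the carbonyl carbon of a cyclic ester: it is bonded to C1 and to O7, and it bears an oxygen outside the ring by a double bond. C9 is a methylene group between C8 and O7, and O7 links C9 to C6. C1 stands between C3 and C6, so the carbon with the methyl group is joined directly to the carbonyl carbon.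

Two bonds break, C1-C6 and C9-O7; both are ring bonds, and they share no atom. No bond forms between atoms that were unbonded in the reactant. C1-C3 rises to a double bond. C8-C9 rises to a double bond. O7-C6 rises to a double bond. C3-C8 drops to a single bond. The ring is gone, and two molecules stand in its place. New in the open-chain diene are the trans double bond at C1-C3, with the methyl group on C1, and the methylene end at C9, with the fluorine on C8 next to it. In carbon dioxide, C6 now bears two doubly bonded oxygens, and O7 is one of them.

Gas phase, electronic energies, barriers from the reactant at its lowest located minimum; the geometries come from B3LYP-D3(BJ)/def2-SVP. Between B3LYP-D3(BJ)/def2-SVP and B3LYP-D3(BJ)/def2-TZVP this step's barrier moves by -2.8 kcal/mol: from 40.9 kcal/mol to 38.1 kcal/mol. Of its class 476 steps are computed alike: for them that move has a median of -2.9 kcal/mol, and eight of ten lie between -3.5 kcal/mol and -2.3 kcal/mol: this step lies inside that span. Add the class's median to a barrier at B3LYP-D3(BJ)/def2-SVP: in eight of ten or more of these steps the sum lay within 0.6 kcal/mol of the barrier at B3LYP-D3(BJ)/def2-TZVP; on a next step of the class allow for as much. This step's own sum, 38.0 kcal/mol, misses its barrier at B3LYP-D3(BJ)/def2-TZVP by 0.1 kcal/mol: within the allowance. On the same geometries the more reliable ωB97M-V/def2-TZVP gives this step a barrier of 46.8 kcal/mol.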